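Problem. The amide `CC(O)C(=O)NCN` splits into `CCO` and `NCN=C=O`, written with labels as `C[CH:6](O)[C:9](=O)[NH:8]CN>>C[CH2:6]O.NC[N:8]=[C:9]=O`. How high is the barrier, and what is the reaction energy? Give both in the following convention. The RGD1 data set gives the saddle point and the energies: electronic energies at B3LYP-D3/TZVP in the gas phase, each side as the set optimised it, each molecule on its own. Ours, on the set's geometries, are the bond orders (Wiberg, IAO basis) and the IAO charges, at B3LYP-D3(BJ)/def2-SVP. The set assigned the saddle point to this reaction with a trained classifier, and it reports no path followed from it at a DFT level.

Which bonds change? In the reactant H8 sits on the amide nitrogen N8, and C6, the carbon that bears the hydroxyl group, is bonded to the carbonyl carbon C9. In the products the former H8 is bonded to C6, and N8 and C9 belong to the isocyanate. So C6-H8 forms, while N8-H8 breaks and C6-C9 breaks.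

What kind of transition state is this? The reacting atoms C6, C9, N8 and H8 form a ring of four atoms.

What would one expect from the structures alone? The forecaster reasoned that a hydrogen bridging two atoms joined through C9 would sit at an angle far from linear. It reasoned that the amide nitrogen should give up hydrogen to carbon reluctantly, and that the carbon-carbon bond to be broken should be strong and unassisted. The forecaster concluded that the tight ring would govern the barrier, which it expected to be very high. The forecaster pictured the carbon-carbon bond as well stretched but not severed, and it pictured the hydrogen as roughly in the middle of its transfer.

How do the lengths in the ring look? The optimised saddle point has C6-H8 at 1.39 Å and N8-H8 at 1.37 Å and C6-C9 at 1.95 Å at the transition state. On the bond from nitrogen to hydrogen, the forecast of 1.35 Å for N8-H8 is 0.02 Å shorter than the calculated value and counts as a hit. The forecast of 2.15 Å for C6-C9 is 0.20 Å longer than the calculated value.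

How far has each bond changed? In terms of bond order, N8-H8 stands at 64% of its change in bond order, and C6-C9 stands at 52% of its change in bond order. For the new bond, C6-H8 stands at 32% of its change in bond order.

How high is the barrier? The calculation finds a barrier of 86.9 kcal/mol above the reactant. Set against that, the blind forecast of 70.0 kcal/mol for the barrier lies 16.9 kcal/mol under the calculated value.

What of the two sides? The products give a reaction energy that comes to 21.8 kcal/mol. The back reaction has a reverse barrier of 65.2 kcal/mol above the separate products.

Answer: a barrier of 86.9 kcal/mol above the reactant at B3LYP-D3/TZVP; a reaction energy of 21.8 kcal/mol at B3LYP-D3/TZVP.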